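The bonds to be made and broken, named by their atom labels, can be read from the labelled reaction `C[C@H:7]1[CH:1]=[C:4](C2CCCC2)[CH2:2][S:8]1(=O)=O>>C/[CH:7]=[CH:1]\[C:4](C1CCCC1)=[CH2:2].O=[S:8]=O`. The step drawn here, read from left to right, is a cheletropic loss of sulfur dioxide from a 3-sulfolene to a diene. The reactant is a five-membered ring of four carbon atoms and one sulfur atom: S8 is joined to C7 and to C2, C7 is joined to C1, C1 to C4, and C4 to C2. The ring holds one carbon-carbon double bond, C1-C4. S8 carries two doubly bonded oxygen atoms, and neither of them is involved in the bond changes. C7 bears a methyl group and a hydrogen atom, and it is the one stereocentre of the molecule, drawn with a defined configuration. C1 bears a hydrogen atom, C4 bears a cyclopentyl group, and C2 is a methylene carbon with two hydrogen atoms. Two bonds break, C7-S8 and C2-S8, and these are the two links that hold sulfur in the ring. C7-C1 rises to a double bond, C4-C2 rises to a double bond, and C1-C4 drops to a single bond. No pair of atoms that stands unbonded in the reactant becomes bonded, and no hydrogen atom changes its place. The organic product is open-chain, with new double bonds at C7-C1 and C4-C2: C7 is now a trigonal carbon and no longer a stereocentre, its methyl group is drawn cis to C4 across C7-C1, and C2 is a terminal methylene end. S8 leaves with its two oxygen atoms as free sulfur dioxide. Counted from the reactant at its lowest located minimum; in this class one molecule passes through the saddle point; all at B3LYP-D3(BJ)/def2-SVP in the gas phase, the geometries and harmonic frequencies too. Vibrations keep half a quantum each even at absolute zero: the zero-point energy; its change on the way to the saddle point goes into the barrier. In electronic energy 23.6 kcal/mol, with zero-point energy 21.7 kcal/mol: this reaction's correction comes to -1.9 kcal/mol. Over 488 counted reactions of the class: a median of -2.0 kcal/mol, -2.2 kcal/mol to -1.7 kcal/mol for four in five. What to try on a further reaction of the class: take off 2.0 kcal/mol, allow a margin of 0.3 kcal/mol; at least four cases in five stayed inside that. 23.6 kcal/mol less 2.0 kcal/mol leaves 21.6 kcal/mol; computed: 21.7 kcal/mol; the gap, 0.1 kcal/mol, lies inside the margin.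

How often such an estimate holds was counted on some computed cases of the class; for further cases it may hold less often.

B3LYP-D3(BJ)/def2-SVP puts this step's electronic barrier too low: on the same geometries ωB97M-V/def2-TZVP gives 39.4 kcal/mol.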